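Start with the groups that sit on the reacting atoms in this reaction: `[CH2:6]=[O+:3][O-:4].CC(=O)N(C)[CH:2]=[CH2:8]>>CC(=O)N(C)[C@@H:2]1[CH2:6][O:3][O:4][CH2:8]1`. As drawn, from left to right, this step is a 1,3-dipolar cycloaddition of a carbonyl oxide to an alkene.

What stands on the left? Two separate molecules. The carbonyl oxide is a chain of three atoms: C6, O3 and O4. C6 is a methylene end with two hydrogens, and it is double-bonded to O3. O3 carries a formal positive charge, and O4, the terminal atom, carries a formal negative charge. And the partner? The alkene is a vinyl group on an amide nitrogen: C2 bears one hydrogen and that nitrogen, while C8 is a methylene end with two hydrogens. The same nitrogen also carries a methyl group and an acetyl group.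

What stands on the right? One neutral molecule, built on a saturated ring of five atoms, with two neighbouring oxygens and three carbons. The amide nitrogen hangs on that ring as its only substituent. Which bonds are new? C6-C2 forms, and O4-C8 forms. Which bonds lose their double character as drawn? C6-O3 drops to a single bond, and C2-C8 drops to a single bond. The formal charges on O3 and O4 are gone in the product.

All energies are electronic energies in the gas phase; a reaction energy is the difference between the separate, relaxed molecules of the two sides; the geometries come from B3LYP-D3(BJ)/def2-SVP and stay the same at both levels. The reaction energy of this step is -56.6 kcal/mol at B3LYP/def2-SVP, -61.6 kcal/mol at B3LYP-D3(BJ)/def2-SVP; the shift is -5.0 kcal/mol. Among the 241 steps counted for this class, the shift has its median at -5.2 kcal/mol; -6.5 kcal/mol to -4.5 kcal/mol holds eight of ten; this step is among those counted and lies inside that span. On a further step of the class, the class's rule gives its reaction energy at B3LYP-D3(BJ)/def2-SVP as the one at B3LYP/def2-SVP less 5.2 kcal/mol, give or take 1.3 kcal/mol (how far the span above reaches from its median); that margin is on the change of level alone. Worked on this step, -56.6 kcal/mol less 5.2 kcal/mol makes -61.8 kcal/mol; the calculation at B3LYP-D3(BJ)/def2-SVP has -61.6 kcal/mol; 0.2 kcal/mol apart, inside the margin.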